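`[CH2:3]=[N+:1]=[N-:8].C/[CH:9]=[CH:4]/C>>C[C@H:9]1[CH2:3][N:1]=[N:8][C@@H:4]1C`

`[CH2:3]=[N+:1]=[N-:8].C/[CH:9]=[CH:4]/CO>>C[C@@H:9]1[CH2:3][N:1]=[N:8][C@H:4]1CO`

The two reactions drawn here belong to one class: read from left to right, each is a 1,3-dipolar cycloaddition of a diazo compound to an alkene.

One group separates the two drawings: C4 of the alkene carries a methyl group in the methyl member and a hydroxymethyl group in the hydroxymethyl member. The other partner is diazomethane in both members, with its carbon C3 bonded to the central nitrogen N1, which is bonded to the end nitrogen N8; N1 carries the plus charge and N8 the minus. The alkene double bond runs between C9 and C4, and C9 carries a methyl group in both members. Two bonds form, C3-C9 and N8-C4, while C3-N1 and C9-C4 each drop to a single bond. The changed group sits directly on C4, an atom that takes on a new bond. Each product is a neutral five-membered ring of C3, N1, N8, C4 and C9 with a nitrogen-nitrogen double bond, and it keeps the methyl group on C9 and the varied group on C4.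

Both members' barriers are counted from the separated molecules; each structure is the one optimised in the gas phase, and the solvent model is laid on it by a single point; at 1.0 kcal/mol or less a gap counts as too close to call; all barriers here are electronic energies from one level, B3LYP-D3(BJ)/def2-SVP. The methyl member comes to a barrier of 15.4 kcal/mol in the gas phase, the hydroxymethyl member to one of 13.2 kcal/mol; between the two lies a gap of 2.2 kcal/mol, the hydroxymethyl member being the lower. In a conductor-like polarizable continuum model of toluene, the methyl member has a barrier of 15.9 kcal/mol and the hydroxymethyl member one of 13.9 kcal/mol, a gap of 2.0 kcal/mol with the hydroxymethyl member as the lower. From the gas phase to the conductor-like model of toluene the methyl member's barrier moves by +0.5 kcal/mol and the hydroxymethyl member's by +0.7 kcal/mol; taken as the hydroxymethyl member's barrier less the methyl member's, the gap is -2.2 kcal/mol in the gas phase and -2.0 kcal/mol in the conductor-like model of toluene, a move of 0.2 kcal/mol. Across 121 counted pairs of 138 reactions in this class, a single barrier moves by a median of 0.5 kcal/mol, the gap of a pair by a median of 0.3 kcal/mol, signs left aside; eight of ten gaps keep within 0.6 kcal/mol; of the 101 pairs whose gap is called in the gas phase, the order is kept in the conductor-like model of toluene by 100, turned round by none and too close to call for 1; this pair is among those counted. For a further pair of this class, what the gap is in the gas phase serves as the estimate in the conductor-like model of toluene, and 0.6 kcal/mol is what eight of ten keep within; a single barrier moves further, though by less than twice as much: 0.5 kcal/mol in the median against 0.3 kcal/mol; what is counted is how the change of medium carries through a pair, not the error of the continuum model. Worked on this pair: a move of 0.2 kcal/mol, within the 0.6 kcal/mol that eight of ten keep; the pair's order holds: the hydroxymethyl member has the lower barrier in the gas phase and in the conductor-like model of toluene.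

How often such an estimate holds was counted on some computed cases of the class; for further cases it may hold less often.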